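The bonds to be made and broken are read off the drawn reaction, `C[CH:5](C)[C:8](=O)O.N[CH:1]=[O:4]>>C[CH:5](C)[CH:1](N)[O:4][C:8](=O)O`. C5-C1 is a new bond, C8-O4 is a new bond, and C5-C8 breaks. C1-O4 drops to a single bond.

A sceptic checks such a drawing atom by atom. In `C[CH:5](C)[C:8](=O)O`, C5 carries two methyl groups and is joined to C8, and C8 carries a doubly bound oxygen and a hydroxyl group. In `N[CH:1]=[O:4]`, C1 carries the amino group and is doubly bound to O4. In `C[CH:5](C)[CH:1](N)[O:4][C:8](=O)O`, C5 is joined to C1, C1 keeps the amino group, and O4 bridges C1 and C8. So C8 leaves C5 for O4, and C5 goes over to C1. Count the hydrogens: C5 has one at both ends of the reaction, and so has C1. The hydroxyl group on C8 stays as drawn. C5, C8, O4 and C1 are the reacting atoms, and at the transition state they form a ring of four atoms.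

A drawing of two ends gives neither a distance nor an energy, and a sceptic asks for both, with the terms stated. Unless something else is named, an energy here is an electronic energy at B3LYP-D3(BJ)/def2-SVP in the gas phase, and a barrier is counted from the complex of the two partners. Bond orders are Wiberg bond orders in the IAO basis.

Now the atoms themselves. How close do C8 and O4 stand, and how firm is C5-C8, near the start of the stretch? 2% into the stretch of the path in which the bonds change, the electronic energy at B3LYP-D3(BJ)/def2-SVP in the gas phase stands at 39.9 kcal/mol above the complex of the two partners; C5-C1 is 2.69 Å long (bond order 0.01), C8-O4 is 2.04 Å long (0.13), C5-C8 is 1.63 Å long (0.90).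

Where, then, does the transition state with its ring of C5, C8, O4 and C1 lie? The transition state lies at 48% of the stretch of the path in which the bonds change. And how high is that saddle point? The calculation finds a barrier of 86.8 kcal/mol in electronic energy above the complex of the two partners at B3LYP-D3(BJ)/def2-SVP in the gas phase. Right beside it stands a barrier of 88.2 kcal/mol in electronic energy above the complex of the two partners at ωB97M-V/def2-TZVP//B3LYP-D3(BJ)/def2-SVP in the gas phase.

A place on the path is one measure, so what of the bond changes themselves: how far have they come at that saddle point? Judged by how far the bond changes have come at the transition state, 47% on average (under 40% early, over 60% late), the transition state is central; the per cent of the stretch says where it lies on the way, which is another measure.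

Take C5-C1 and C5-C8 once more. What has become of them at the close of the stretch? 99% into the stretch of the path in which the bonds change, the electronic energy at B3LYP-D3(BJ)/def2-SVP in the gas phase stands at 34.2 kcal/mol above the complex of the two partners; C5-C1 is 1.70 Å long (bond order 0.90), C8-O4 is 1.34 Å long (1.01), C5-C8 is 2.50 Å long (0.01).

At 99% of that stretch the path is not yet at its end: the energy there lies 28.3 kcal/mol above the minimum at the product end of the path. The calculation gives a reaction energy in electronic energy between the minima at the two ends of the path at B3LYP-D3(BJ)/def2-SVP in the gas phase that comes to 5.9 kcal/mol.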